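Start at the reactant end of the path, where you have the sultine drawn with all its ring bonds in place: `O=[S@@:5]1[CH2:7][CH:2]=[CH:1][C@@H:6](c2ccncc2)[O:8]1`. Write out the whole change and you get `O=[S@@:5]1[CH2:7][CH:2]=[CH:1][C@@H:6](c2ccncc2)[O:8]1>>O=[S:5]=[O:8].c1cc(/[CH:6]=[CH:1]\[CH:2]=[CH2:7])ccn1`. As drawn, from left to right, this step is a retro-hetero-Diels-Alder loss of sulfur dioxide from a sultine to a diene.

Now read the structures with me. Walk around the ring and you pass S5, C7, C2, C1, C6 and O8, six atoms in all, with O8 closing back onto S5. S5 carries a second oxygen outside the ring, and C6 carries the pyridine ring, attached at the carbon opposite the nitrogen. The ring's one carbon-carbon double bond joins C1 and C2.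

Now look at the right-hand side. S5 leaves with both its oxygens as `O=[S:5]=[O:8]`, and the four carbons C6, C1, C2 and C7 stay in a chain as `[CH2:7]=[CH:2]/[CH:1]=[CH:6]\c1ccncc1`, with the pyridine ring still on C6. So you can name what has to go: two bonds break, C7-S5 and C6-O8. The drawing tells you the rest of its story too. C7-C2 rises to a double bond, C1-C6 rises to a double bond, C2-C1 drops to a single bond, and O8-S5 rises to a double bond.

Two conventions now, and you will need both from here on. For the energies, barriers are counted from the minimum at the reactant end of the path; unless something else is named they are given in electronic energy, in the gas phase, at B3LYP-D3(BJ)/def2-SVP. Bond orders are Wiberg bond orders in the IAO basis and charges are IAO charges.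

Now follow the path from the reactant end. Where does the transition state lie? The transition state lies at 47% of the stretch of the path in which the bonds change. The reacting atoms there form a ring of six atoms, and the calculation calls the arrangement endo. How high is that point? The climb comes out as a barrier of 20.8 kcal/mol in electronic energy above the minimum at the reactant end of the path at B3LYP-D3(BJ)/def2-SVP in the gas phase. Take the same structures to a second level and the calculation gives a barrier of 26.6 kcal/mol in electronic energy above the minimum at the reactant end of the path at ωB97M-V/def2-TZVP//B3LYP-D3(BJ)/def2-SVP in the gas phase. How far have the bonds come at that point? Judged by how far the bond changes have come at the transition state, 56% on average (under 40% early, over 60% late), the transition state is central; the per cent of the stretch says where it lies on the way, which is another measure. Along the path the bonds change in one stage.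

Put your finger on C7-S5 and C6-O8, the two bonds that break. 50% into the stretch of the path in which the bonds change, the electronic energy at B3LYP-D3(BJ)/def2-SVP in the gas phase stands at 20.7 kcal/mol above the minimum at the reactant end of the path; C7-S5 is 2.27 Å long (bond order 0.39), C6-O8 is 2.04 Å long (0.32). Keep your finger on those two, C7-S5 and C6-O8, and go on along the path. 97% into that stretch the energy stands at 11.2 kcal/mol; C7-S5 is 2.73 Å long (bond order 0.09), C6-O8 is 2.59 Å long (0.04). At 97% of that stretch the path is not yet at its end: the energy there lies 3.1 kcal/mol above the minimum at the product end of the path. The step as a whole carries an 8.1 kcal/mol reaction energy in electronic energy between the minima at the two ends of the path at B3LYP-D3(BJ)/def2-SVP in the gas phase.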